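The bonds that have to be made and broken are read off the labelled reaction `[H]/[N:6]=[C:4](/C)[C@H:1](N)[O:5]O>>C[C@@:4]1([O:5]O)[NH:6][C@@H:1]1N`. In this step, as in every member of its class, a carbon-nitrogen bond forms, a carbon-oxygen bond forms, a carbon-oxygen bond breaks and a carbon-nitrogen double bond becomes a single bond; the members are steps that start from one molecule, all from a public data set and recomputed here. For the class it counts which bonds change and which of them share an atom, nothing else in the molecule; no member has more than 9 non-hydrogen atoms. The reactant is an open-chain molecule whose backbone consists of two carbons, C1 and C4, joined by a single bond. C4 is the carbon of an imine: it carries a methyl group and is double-bonded to N6, and N6 bears one hydrogen. C1 is a stereocentre that carries a hydrogen, an amino group and a hydroperoxy group, attached through O5; the second oxygen of that group bears a hydrogen. Four bonds change among C1, C4, N6 and O5. C1-O5 breaks and C4-O5 forms, which carries the hydroperoxy group from C1 to C4. C1-N6 forms, and C4-N6 drops to a single bond. The product is an aziridine: C1, C4 and N6 make up a new three-membered ring, and N6 is its ring nitrogen with one hydrogen. C4 is now a quaternary ring carbon with the methyl group and the hydroperoxy group, and C1 is a ring carbon with a hydrogen and the amino group. Both carbons of the ring are drawn as stereocentres. Electronic energies in the gas phase, barriers from the minimum at the reactant end of the path; both levels on geometries from B3LYP-D3(BJ)/def2-SVP. At M06-2X/def2-TZVP this step's barrier is 55.0 kcal/mol, at ωB97M-V/def2-TZVP 52.7 kcal/mol: a move by -2.3 kcal/mol. In its class, 74 steps computed alike, the same change comes to -2.6 kcal/mol in the median and to between -3.7 kcal/mol and -1.8 kcal/mol in eight of ten: this step lies inside that span. What carries over to a next step computed alike is the barrier at M06-2X/def2-TZVP plus the class's median, with an allowance of 1.1 kcal/mol, as an estimate of the barrier at ωB97M-V/def2-TZVP: of the steps counted, eight of ten or more bear that out. If nothing is added, this step's barrier at M06-2X/def2-TZVP is 2.3 kcal/mol off the one at ωB97M-V/def2-TZVP; once the median is added the distance is 0.3 kcal/mol (the sum: 52.4 kcal/mol): within the allowance. This step is itself among the 74 steps counted.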